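`CC(=O)[N-:8]/[N+:5](C)=[N:1]/C.c1ccc([C:9]#[CH:3])nc1`

Question: how does replacing the 2-pyridyl group on C9 by a 3-furyl group change the barrier when `C/[N:1]=[N+:5](\C)[N-:8]C(C)=O` adds across a terminal alkyne?

In `C/[N:1]=[N+:5](\C)[N-:8]C(C)=O` the acetyl group sits on N8, and methyl groups sit on the central N5 and on N1. In the alkynes `[CH:3]#[C:9]c1ccccn1` and `[CH:3]#[C:9]c1ccoc1`, C3 carries a hydrogen and C9 carries the heteroaromatic ring. N1-C3 and N8-C9 form and close a ring of five atoms, while N1-N5 drops to a single bond and C3-C9 drops to a double bond. The one change stands directly on C9, an atom that gains a bond. In the 2-pyridyl group the ring nitrogen is bonded to the carbon that carries C9, and in the 3-furyl group a ring carbon lies between that carbon and the oxygen.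

The forecaster reasoned that the dipole would be electron rich and that the alkyne's ability to accept density would matter most. It expected the 2-pyridyl ring to pull density out of the triple bond and to take up negative charge developing on C9. The 3-furyl ring should donate into the alkyne and should take up that charge less well. The forecaster concluded that the 2-pyridyl member would have the lower barrier, by a gap it judged typical for swapping an electron-poor aryl group for an electron-rich one.

Barriers are counted from the separated molecules; unless something else is named they are given in electronic energy, in the gas phase, at ωB97M-V/def2-TZVP//B3LYP-D3(BJ)/def2-SVP. The blind forecast that the 2-pyridyl member would have the lower barrier holds: the barrier in electronic energy above the separated molecules at ωB97M-V/def2-TZVP//B3LYP-D3(BJ)/def2-SVP in the gas phase for the 3-furyl member, 15.7 kcal/mol, is higher than that for the 2-pyridyl member, 12.3 kcal/mol. On the size of the gap, the blind forecast of 2.0 kcal/mol for the gap by which the 2-pyridyl member would lie below the other, both barriers taken in electronic energy above the separated molecules at ωB97M-V/def2-TZVP//B3LYP-D3(BJ)/def2-SVP in the gas phase, came out 1.4 kcal/mol too small, which counts as a hit. In the calculation, the barrier in electronic energy above the separated molecules at ωB97M-V/def2-TZVP//B3LYP-D3(BJ)/def2-SVP in the gas phase of the 3-furyl member lies 3.4 kcal/mol above that of the 2-pyridyl member.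

Next come the two transition states. The charges are IAO charges and the bond orders are of Wiberg's kind, in the IAO basis, at B3LYP-D3(BJ)/def2-SVP. The bond to ask about now is N8-C9, which reaches the substituted carbon, and then N1-C3 at the other end of the alkyne. At the transition state of the 2-pyridyl member, N8-C9 is less advanced than N1-C3, and N1-C3 is further along than N8-C9 at the transition state of the 3-furyl member. Along the path, the transition state is early in both members. Comparing the reacting atoms in the two members, the two members are about the same in the share of its change in bond order that N1-C3 has made, the share of its change in bond order that N8-C9 has made, the charge on N1, the charge on N8, the charge on C3 and the charge on C9, all at the transition state.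

Where the step ends, the reaction energy in electronic energy between the separate, relaxed molecules of the two sides at ωB97M-V/def2-TZVP//B3LYP-D3(BJ)/def2-SVP in the gas phase for the 3-furyl member, -63.6 kcal/mol, is higher than that for the 2-pyridyl member, -67.2 kcal/mol. The geometries come from a level of their own, where the barrier in electronic energy above the separated molecules at B3LYP-D3(BJ)/def2-SVP in the gas phase for the 2-pyridyl member, 4.2 kcal/mol, is lower than that for the 3-furyl member, 7.6 kcal/mol.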